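Start with the drawing, and with what sits around the reacting atoms: `C[C:9](C)=[O+:4][O-:1].CC(C)C[SH:2]>>CC(C)C[S:2][C:9](C)(C)[O:4][OH:1]`. The step drawn here, read from left to right, is an addition of the S-H bond of a single thiol molecule across a carbonyl oxide, computed in the gas phase. Partner A is `C[C:9](C)=[O+:4][O-:1]`, which bears O1, O4 and C9, and partner B is `CC(C)C[SH:2]`, which bears S2 and H2.

Look at the left side. C9 carries two methyl groups and a double bond to O4. O4 has a formal positive charge and is joined to O1, which has a formal negative charge. In partner B, S2 carries H2 and a methylene end, and that methylene is joined to a carbon bearing two methyl groups. Now look at the right side. C9 has four single bonds: two to methyl groups, one to S2 and one to O4. O4 is still joined to O1, and O1 now carries the former H2.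

What has to change? C9-S2 forms, O1-H2 forms and S2-H2 breaks, while C9-O4 drops to a single bond. That leaves you with some open questions. Is there an intermediate on the way? How far has each bond come at the saddle point? Which pair of frontier orbitals stands closer in energy? And what does the whole step cost?

Take the shape of the path. The path has a single stage, and along the path O1-H2 and S2-H2 change together.

What does the saddle point look like? The optimised structure has C9-S2 at 2.65 Å and O1-H2 at 1.53 Å and S2-H2 at 1.47 Å at the transition state. At the ends of the path you find S2-H2 measuring 1.37 Å at the reactant end of the path and C9-S2 measuring 1.87 Å at the product end of the path.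

Now for the bond orders: the bond orders are of Wiberg's kind, in the IAO basis and the charges are IAO charges, at B3LYP-D3(BJ)/def2-SVP. For the two new bonds, the bond order of C9-S2 at the transition state, 0.25, and that of O1-H2, 0.23, are about the same. At this same point, C9-O4 shows a C9-O4 bond order of 1.38 at the transition state. How far along is the step as a whole? On average the three forming and breaking bonds stand at 24% of their change in bond order, and the saddle point is early.

Energies come in next: energies are given in electronic energy at B3LYP-D3(BJ)/def2-TZVP//B3LYP-D3(BJ)/def2-SVP in the gas phase and a barrier is counted from the complex of the two partners, unless something else is named. And the frontier orbitals? Here the gap from the HOMO of partner B to the LUMO of partner A at B3LYP-D3(BJ)/def2-SVP, 4.7 eV, is smaller than the gap from the HOMO of partner A to the LUMO of partner B at B3LYP-D3(BJ)/def2-SVP, 6.8 eV.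

What does it cost to bend each partner into shape? In this step, the electronic distortion energy of partner B at B3LYP-D3(BJ)/def2-SVP in the gas phase, 3.7 kcal/mol, is smaller than that of partner A, 10.1 kcal/mol. Against that cost stands an electronic interaction energy of -22.5 kcal/mol between the two distorted partners at the transition state at B3LYP-D3(BJ)/def2-SVP in the gas phase.

How high is the barrier, then? The calculation arrives at a barrier of 4.4 kcal/mol at B3LYP-D3(BJ)/def2-TZVP//B3LYP-D3(BJ)/def2-SVP in the gas phase, in electronic energy, above the complex of the two partners. And where does the step end? It closes with a reaction energy of -28.2 kcal/mol at B3LYP-D3(BJ)/def2-TZVP//B3LYP-D3(BJ)/def2-SVP in the gas phase, in electronic energy, between the minima at the two ends of the path.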